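The bonds to be made and broken are named by the atom labels in `CC[c:1]1o[cH:2][cH:9][cH:6]1.C/[CH:3]=[CH:7]/C=O>>CC[C@@:1]12O[C@@H:2]([CH:9]=[CH:6]1)[C@@H:3](C)[C@@H:7]2C=O`. As drawn, from left to right, this step is a Diels-Alder reaction.

Two bonds form, C1-C7 and C2-C3, and none breaks outright. One molecule is `CC[c:1]1[cH:6][cH:9][cH:2]o1`, a furan with an ethyl group on one of the two carbons next to the ring oxygen. That carbon is C1. The other carbon next to the oxygen is C2, which carries a hydrogen. C6 and C9 complete the ring, with C6 bonded to C1 and C9 bonded to C2, and each of them carries a hydrogen. The second molecule is `C/[CH:3]=[CH:7]/C=O`, an unsaturated aldehyde of four carbons. Its reacting double bond is C7-C3: C3 carries the methyl group and a hydrogen, and C7 carries the aldehyde group and a hydrogen.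

C1, the furan carbon with the ethyl group, is joined to C7, the carbon with the aldehyde group. C2 is joined to C3, the carbon with the methyl group. In the furan ring, C1-C6 drops to a single bond, C9-C2 drops to a single bond, and C6-C9 rises to a double bond. C7-C3 drops to a single bond.

In the product, `CC[C@:1]12[CH:6]=[CH:9][C@H:2](O1)[C@@H:3](C)[C@@H:7]2C=O`, the ring oxygen now bridges C1 and C2. C1 bears the ethyl group, the oxygen, C6 and C7, with no hydrogen left on it, and the aldehyde and methyl groups stand on neighbouring carbons, C7 and C3.

On geometries from B3LYP-D3(BJ)/def2-SVP throughout: electronic energies in the gas phase, with barriers from the separated molecules. From M06-2X/def2-TZVP to ωB97M-V/def2-TZVP this step's barrier goes from 20.3 kcal/mol to 20.2 kcal/mol: by -0.1 kcal/mol. Over 3,831 steps of the class, computed alike, that change has a median of +0.7 kcal/mol; its middle eight tenths run from -0.2 kcal/mol to +1.2 kcal/mol: this step lies inside that span. For a next step of this class computed alike: add the class's median to the barrier at M06-2X/def2-TZVP and allow for 0.9 kcal/mol: so near the sum came to the barrier at ωB97M-V/def2-TZVP in eight of ten or more of these steps. For this step the sum is 21.0 kcal/mol and the barrier at ωB97M-V/def2-TZVP 20.2 kcal/mol: 0.8 kcal/mol apart, within the allowance.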